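`COc1ccc([C:8]([O:7][CH2:4][CH:6]=[CH2:5])=[S:3])cc1>>COc1ccc([C:8](=[O:7])[S:3][CH2:5][CH:6]=[CH2:4])cc1`

`CC(C)[C:8]([O:7][CH2:4][CH:6]=[CH2:5])=[S:3]>>CC(C)[C:8](=[O:7])[S:3][CH2:5][CH:6]=[CH2:4]`

Read from left to right, both reactions drawn here are of one class: each is a [3,3] rearrangement of an O-allylic thiono compound to the S-allylic thiolo compound, drawn as one step.

Both reactions share one chain of six atoms, S3, C8, O7, C4, C6 and C5, and the same changes run along it. In the 4-methoxyphenyl member and the isopropyl member alike, the starting molecule is a thiono ester: C8 is double-bonded to S3 and single-bonded to O7, and O7 carries an allyl group, with C4 as its methylene, C6 as its middle carbon and C5 as its terminal alkene carbon. The new bond S3-C5 forms and O7-C4 breaks in the same step. C8-O7 rises to a double bond, S3-C8 drops to a single bond, C4-C6 rises to a double bond and C6-C5 drops to a single bond. The one group that is changed sits on C8: a 4-methoxyphenyl ring in the 4-methoxyphenyl member, and an isopropyl group, joined through its central carbon, in the isopropyl member. C8 itself gains and loses no bond as drawn; it stands next to S3, which gains one, and next to O7, which loses one. The products are thioesters, with the allyl group on S3 through C5 and with C4 as its terminal alkene carbon.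

The energies at both levels rest on the geometries optimised at B3LYP-D3(BJ)/def2-SVP; no lower barrier is named where the two lie within 1.0 kcal/mol; either member's barrier starts from the reactant at its lowest located minimum; every barrier below is an electronic energy in the gas phase.

The 4-methoxyphenyl member comes to a barrier of 30.6 kcal/mol at B3LYP/def2-SVP, the isopropyl member to one of 29.2 kcal/mol; between the two lies a gap of 1.4 kcal/mol, the isopropyl member being the lower.

At B3LYP-D3(BJ)/def2-SVP one finds a barrier of 28.2 kcal/mol for the 4-methoxyphenyl member and of 27.6 kcal/mol for the isopropyl member; the gap, 0.6 kcal/mol, is too close to call.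

Set against B3LYP/def2-SVP, B3LYP-D3(BJ)/def2-SVP moves the 4-methoxyphenyl member's barrier by -2.4 kcal/mol and the isopropyl member's by -1.6 kcal/mol; the gap, the isopropyl member's barrier less the 4-methoxyphenyl member's, goes from -1.4 kcal/mol to -0.6 kcal/mol: a move of 0.8 kcal/mol.

With 143 pairs of 121 reactions of this class counted, a gap moves by 0.8 kcal/mol in the median where a barrier moves by 2.5 kcal/mol (sizes alone), and by 1.6 kcal/mol or less in eight pairs of ten; counted over the 77 pairs whose gap is called at B3LYP/def2-SVP: the same order at B3LYP-D3(BJ)/def2-SVP in 55, the other order in 3, too close to call in 19; this pair is one of those counted.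

If a further pair of this class is in question, the estimate of the gap at B3LYP-D3(BJ)/def2-SVP is the gap at B3LYP/def2-SVP, to within 1.6 kcal/mol in eight cases of ten; against a gap's 0.8 kcal/mol, a barrier's own median move is 2.5 kcal/mol: twice as much or more; these numbers leave aside how near either level comes to the truth.

For this pair the gap's move is 0.8 kcal/mol: within the 1.6 kcal/mol that covers eight cases of ten; the order of the two is called at B3LYP/def2-SVP and too close to call at B3LYP-D3(BJ)/def2-SVP.

How often such an estimate holds was counted on some computed cases of the class; for further cases it may hold less often.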